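In `CO[C:4]1=[CH:7][CH:8]=[C:9](C)[CH2:5][S:6](=O)(=O)[CH2:1]1>>CO[C:4](/[CH:7]=[CH:8]\[C:9](C)=[CH2:5])=[CH2:1].O=[S:6]=O` two bonds have to break, C5-S6 and C1-S6. The step drawn here, read from left to right, is a cheletropic loss of sulfur dioxide from a 2,7-dihydrothiepine 1,1-dioxide to a hexa-1,3,5-triene whose middle double bond is cis along the chain.

Between atoms that were apart, no new bond has to form. What do the two breaking bonds leave behind? The ring of the reactant has seven members, six carbons and one sulfur, and the sulfur carries two oxygens. A methoxy group stands on C4 and a methyl group on C9. With the sulfur gone, the ring is gone too, and the six carbons make an open chain. C5-C9 rises to a double bond, C8-C7 rises to a double bond and C4-C1 rises to a double bond; C9-C8 drops to a single bond and C7-C4 drops to a single bond.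

What does this reorganisation cost? How high does the saddle point stand between these structures? The level is ωB97M-V/def2-TZVP//B3LYP-D3(BJ)/def2-SVP in the gas phase and the energies are given in electronic energy, unless something else is named; a barrier is counted from the reactant at its lowest located minimum. For this step the calculation gives a barrier of 36.2 kcal/mol at ωB97M-V/def2-TZVP//B3LYP-D3(BJ)/def2-SVP in the gas phase, in electronic energy, above the reactant at its lowest located minimum.

Does that height change with the place where the count begins? The path has a reactant end of its own, and that end is a second place to begin. The saddle point then carries a barrier of 32.6 kcal/mol at ωB97M-V/def2-TZVP//B3LYP-D3(BJ)/def2-SVP in the gas phase, in electronic energy, above the minimum at the reactant end of the path.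

What becomes of the height when the geometries stay as they are and the energy is taken with other methods? The barrier in electronic energy above the reactant at its lowest located minimum in the gas phase, always with the saddle point and the minima on both sides as optimised at B3LYP-D3(BJ)/def2-SVP, comes to 19.4 kcal/mol at B3LYP-D3(BJ)/def2-SVP, 29.5 kcal/mol at M06-2X/6-311+G(d,p), 30.8 kcal/mol at M06-2X/6-31G(d), 32.2 kcal/mol at PBE0-D3(BJ)/def2-TZVP and 36.2 kcal/mol at ωB97M-V/def2-TZVP.

How far does each method stand from the one that made the geometries? One comparison: with B3LYP-D3(BJ)/def2-SVP as the reference, M06-2X/6-311+G(d,p)//B3LYP-D3(BJ)/def2-SVP gives a barrier, counted from the reactant at its lowest located minimum, that is 10.1 kcal/mol higher, in electronic energy in the gas phase. A further one: with B3LYP-D3(BJ)/def2-SVP as the reference, M06-2X/6-31G(d)//B3LYP-D3(BJ)/def2-SVP gives a barrier, counted from the reactant at its lowest located minimum, that is 11.4 kcal/mol higher, in electronic energy in the gas phase. And a third: with B3LYP-D3(BJ)/def2-SVP as the reference, PBE0-D3(BJ)/def2-TZVP//B3LYP-D3(BJ)/def2-SVP gives a barrier, counted from the reactant at its lowest located minimum, that is 12.8 kcal/mol higher, in electronic energy in the gas phase.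

Where does the step lead, from the ring to the open chain and sulfur dioxide? The step has a reaction energy of 18.3 kcal/mol at ωB97M-V/def2-TZVP//B3LYP-D3(BJ)/def2-SVP in the gas phase, in electronic energy, between the minima at the two ends of the path. The path shows a reaction energy of 8.2 kcal/mol at B3LYP-D3(BJ)/def2-SVP in the gas phase, in electronic energy, between the minima at the two ends of the path.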